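Groups on and next to the reacting atoms, as drawn in `C/[N+:4]([CH2-:8])=[CH:9]/C#N.CO[C:3](C)=[CH2:6]>>CO[C@:3]1(C)[CH2:8][N:4](C)[C@@H:9](C#N)[CH2:6]1`: a cyano group on C9, a methyl group on N4, a methoxy group and a methyl group on C3. The step drawn here, read from left to right, is a 1,3-dipolar cycloaddition of an azomethine ylide to an alkene.

The ylide `[CH2-:8]/[N+:4](C)=[CH:9]\C#N` offers a chain of three reacting atoms: C8, N4 and C9. C8 is a methylene end with two hydrogens, and it carries the formal minus charge. N4 stands in the middle with the formal plus charge and its methyl group, and it is drawn with a double bond to C9. C9 has one hydrogen and the cyano group. The alkene `[CH2:6]=[C:3](C)OC` brings two reacting atoms, C3 and C6, joined by a double bond. C6 is a methylene end with two hydrogens. C3 has no hydrogen: its two substituents are the methoxy group, attached through oxygen, and the methyl group.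

Two bonds form in this step, each joining an end of the ylide to an end of the alkene. C9-C6 forms between the carbon with the cyano group and the methylene end of the alkene. C8-C3 forms between the methylene end of the ylide and the alkene carbon with the methoxy group. C6-C3 and N4-C9 each drop to a single bond. The transition state of this step has the exo shape. Endo and exo go by the alkene's methyl group here, and not by its ether group.

New in the product `CO[C@@:3]1(C)[CH2:6][C@H:9](C#N)[N:4](C)[CH2:8]1` is a saturated five-membered ring, a pyrrolidine, with N4 as its neutral ring nitrogen. C3 now bears four substituents, none of them hydrogen, and both C3 and C9 are drawn as stereocentres.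

On geometries from B3LYP-D3(BJ)/def2-SVP throughout: electronic energies in the gas phase, with barriers from the separated molecules. This step's barrier reads 6.8 kcal/mol at B3LYP-D3(BJ)/def2-SVP and 10.8 kcal/mol at B3LYP-D3(BJ)/def2-TZVP, a move by +4.0 kcal/mol. That move has a median of +3.4 kcal/mol in its class (61 steps computed alike) and runs from +2.9 kcal/mol to +4.0 kcal/mol in eight of ten: this step lies at the upper edge of that span. Add the class's median to a barrier at B3LYP-D3(BJ)/def2-SVP: in eight of ten or more of these steps the sum lay within 0.6 kcal/mol of the barrier at B3LYP-D3(BJ)/def2-TZVP; on a next step of the class allow for as much. This step's own sum, 10.2 kcal/mol, misses its barrier at B3LYP-D3(BJ)/def2-TZVP by 0.6 kcal/mol: within the allowance; without the median added the miss is 4.0 kcal/mol; this step is one of the 61 steps counted.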